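`C[C@@H:4]1[CH2:9][C:5](CC#N)=[N:2]1`

A methyl group and one hydrogen sit on C4, and a cyanomethyl group sits on C5, in the reaction `C[C@@H:4]1[CH2:9][C:5](CC#N)=[N:2]1>>C/[CH:4]=[N:2]\[C:5](CC#N)=[CH2:9]`. The step drawn here, read from left to right, is a four-electron ring opening of a 1-azetine. The reactant `C[C@@H:4]1[CH2:9][C:5](CC#N)=[N:2]1` is a four-membered ring of three carbons and one nitrogen, and its ring atoms run N2, C4, C9, C5 and back to N2. C4 is a stereocentre, bonded to N2, C9, the methyl carbon and its hydrogen. C9 is a methylene group, bonded to C4 and C5, and it carries no substituent. C5 is bonded to C9 and to the cyanomethyl carbon, and it is joined to N2 by the only double bond of the ring. N2 bears no hydrogen and no substituent; its two neighbours are C4 and C5. The cyano group stands one methylene away from C5, outside the ring. That group, its linking methylene and the methyl group on C4 are drawn unchanged on both sides of the arrow, and no atom carries a formal charge on either side. One bond breaks: C9-C4 breaks, and the ring opens. No bond forms between atoms that were unbonded in the reactant. The other three changes are changes of order along the chain of atoms C9, C5, N2, C4: C9-C5 rises to a double bond, C5-N2 drops to a single bond, and N2-C4 rises to a double bond. Every hydrogen stays on its carbon. The product `[CH2:9]=[C:5](CC#N)/[N:2]=[CH:4]\C` is an open chain in which C9 stands as a terminal methylene end, and C4, with its methyl group and hydrogen, is no longer a stereocentre. B3LYP-D3(BJ)/def2-SVP, gas phase, for energies, geometries and harmonic frequencies alike; in this class one molecule passes through the saddle point, and both barriers count from the reactant at its lowest located minimum. Zero-point energy is what a molecule's vibrations keep at absolute zero; a barrier takes in its change from starting point to saddle point. This reaction's barrier: 38.5 kcal/mol in electronic energy, 36.8 kcal/mol with zero-point energy; the correction is -1.7 kcal/mol. In the 329 reactions counted for this class the median correction is -1.8 kcal/mol, four in five from -2.1 kcal/mol to -1.5 kcal/mol. Among these reactions a correction of -1.8 kcal/mol brought the electronic barrier to the one with zero-point energy, within a margin of 0.3 kcal/mol, in at least four cases in five. For this reaction the median correction gives 36.7 kcal/mol, the computed barrier 36.8 kcal/mol: a gap of 0.1 kcal/mol, inside the margin.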